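Start at the reactant end of the path, before any bond has started to change. What stands on the page? Drawn with its labels, the step runs `COC(=O)[C:3]1=[C:6](c2ccc(C#N)cc2)[N:9](C)[C:2](=[O:4])[C:8]1=[O:7]>>COC(=O)[C:3](/[C:6](c1ccc(C#N)cc1)=[N:9]/C)=[C:8]=[O:7].[C-:2]#[O+:4]`. The step drawn here, read from left to right, is a loss of carbon monoxide from a pyrrole-2,3-dione to an imidoylketene.

What is the reactant? The molecule `COC(=O)[C:3]1=[C:6](c2ccc(C#N)cc2)[N:9](C)[C:2](=[O:4])[C:8]1=[O:7]` holds a ring of five atoms: C3, C6, N9, C2 and C8. C3 and C6 are joined by a double bond. N9 is bonded to C6 on one side and to C2 on the other. C2 carries O4 as a carbonyl oxygen, and C8 carries O7 as a second carbonyl oxygen. C2 and C8 are bonded directly to each other, so the two carbonyl groups stand side by side in the ring. C8 closes the ring back to C3.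

Which groups sit on these atoms? C3 bears a methyl ester group. C6 bears a phenyl ring with a cyano group at its para position. N9 bears a methyl group. C2 and C8 bear nothing beyond their oxygens and their ring neighbours.

Which bonds break? Two bonds break, N9-C2 and C2-C8, and both of them end at C2. These are the two bonds that tie C2 into the ring, so C2 departs with O4 as a molecule of its own, `[C-]#[O+]`, and the ring opens to a chain. No bond forms between atoms that were apart.

What becomes of the bonds that remain? C2-O4 rises to a triple bond in carbon monoxide. The other product is the open chain `C/[N:9]=[C:6](/[C:3](=[C:8]=[O:7])C(=O)OC)c1ccc(C#N)cc1`. In this chain N9-C6 rises to a double bond, and N9 keeps its methyl group. C3-C6 drops to a single bond. C8-C3 rises to a double bond. C8-O7 is drawn as a double bond on both sides of the reaction, so C8 now stands between two double bonds as the central carbon of the ketene.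

Where do the groups end up? The ester group stays on C3, the ketene carbon that is joined to C6. The cyano-bearing phenyl ring stays on C6, which links the ketene to the carbon-nitrogen double bond.

What, then, does the path join? One end is the closed ring, and the other end is the open ketene beside carbon monoxide as a separate molecule.

At B3LYP-D3(BJ)/def2-SVP in the gas phase: electronic energies, counted from the minimum at the reactant end of the path; a bond's progress is the share made of its change in Wiberg bond order between the path's two ends. 44.8 kcal/mol is the barrier, +35.0 kcal/mol the reaction energy. The saddle point in numbers: N9-C2 2.11 Å (bond order 0.30) and C2-C8 2.26 Å (bond order 0.24). On the mean the two breaking bonds have come 73% of their way at the saddle point; the 49 steps of its class computed alike show a median of 75%, eight of ten between 71% and 78%: this step lies inside that span. Of these steps the half with a reaction energy of +39.7 kcal/mol or under has its saddle points at a median of 73%, the other half at 75%: in this class the bonds have come less far at the saddle points of the less uphill steps; this step is of the less uphill half. Taken class by class, 87 classes computed alike: the classes' saddle points lie at a median of 27% in the third with the most downhill median reaction energies (-107.9 kcal/mol to -31.5 kcal/mol), 39% in the middle third, 51% in the third at the uphill end (-9.5 kcal/mol to +39.7 kcal/mol); this step's class, at +39.7 kcal/mol, belongs to the last third; for related steps textbooks know this direction, the more downhill the earlier the saddle point, as the Hammond postulate. In this step's class the bonds have come within 4 points of the class's median in eight of ten or more of the steps: so much to allow for on a next step of the class; less far the less uphill that next step is. On the same geometries the more reliable ωB97M-V/def2-TZVP gives this step a reaction energy of +25.3 kcal/mol. At ωB97M-V/def2-TZVP the median reaction energy for this step's class would be about +31 kcal/mol in place of +39.7 kcal/mol.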